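`c1ccc(O[C@H:8]([CH2:9][CH:7]=[CH2:6])[CH:2]=[CH2:1])cc1>>c1ccc(O/[CH:8]=[CH:2]/[CH2:1][CH2:6][CH:7]=[CH2:9])cc1`

`FC(F)(F)c1ccc([C@H:8]([CH2:9][CH:7]=[CH2:6])[CH:2]=[CH2:1])cc1>>FC(F)(F)c1ccc(/[CH:8]=[CH:2]/[CH2:1][CH2:6][CH:7]=[CH2:9])cc1`

Each of the two reactions drawn here, read from left to right, is a Cope rearrangement.

What stays the same in the phenoxy member and the 4-(trifluoromethyl)phenyl member is the working part of the molecule: an open chain of six carbons, running C1, C2, C8, C9, C7, C6. Each end of this chain is a double bond, C2-C1 at one end and C6-C7 at the other, and C8 and C9 are the two saturated carbons between them. Both reactions make and break the same bonds in one drawn step. C6-C1 forms between the two end carbons. C9-C8 breaks in the middle of the chain. C2-C1 drops to a single bond, C6-C7 drops to a single bond, C8-C2 rises to a double bond and C7-C9 rises to a double bond.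

The one group that changes is the group on C8, an atom that loses a bond. In the phenoxy member, an oxygen atom is bonded to C8 and carries a plain benzene ring. In the 4-(trifluoromethyl)phenyl member, a ring carbon is bonded to C8, and the trifluoromethyl group stands on the ring carbon opposite that point.

C8 is a stereocentre as drawn in both starting molecules and an alkene carbon in both products. Each product is an open chain with C1 and C6 as two methylene carbons in its middle. The group from C8 stays on the trans double bond at one end, and the other end carries a terminal double bond.

All barriers here are electronic energies from one level, B3LYP-D3(BJ)/def2-SVP; the two barriers have the same kind of zero: the reactant at its lowest located minimum; the energies in both media rest on the geometries optimised in the gas phase; no lower barrier is named where the two lie within 1.0 kcal/mol.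

In the gas phase, the phenoxy member has a barrier of 31.8 kcal/mol and the 4-(trifluoromethyl)phenyl member one of 27.8 kcal/mol: the 4-(trifluoromethyl)phenyl member has the lower barrier, by 4.0 kcal/mol.

The phenoxy member's barrier stands at 31.9 kcal/mol and the 4-(trifluoromethyl)phenyl member's at 27.8 kcal/mol in a conductor-like polarizable continuum model of acetonitrile; the gap is 4.1 kcal/mol, and the lower barrier is the 4-(trifluoromethyl)phenyl member's.

The phenoxy member's barrier moves by +0.1 kcal/mol from the gas phase to the conductor-like model of acetonitrile, the 4-(trifluoromethyl)phenyl member's by 0.0 kcal/mol: the gap (the 4-(trifluoromethyl)phenyl member's barrier less the phenoxy member's) goes from -4.0 kcal/mol to -4.1 kcal/mol and so moves by 0.1 kcal/mol.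

For the 254 pairs counted in this class, which 197 reactions make up, the median size of a barrier's move is 0.2 kcal/mol, that of a gap's move 0.3 kcal/mol; 0.5 kcal/mol or less is the move of eight gaps in ten; 154 of the pairs have a gap that is called in the gas phase: in the conductor-like model of acetonitrile the order is kept in 148 of these, turned round in none and too close to call in 6; the count takes in this pair too.

Turning to a further pair of the class, the gap in the conductor-like model of acetonitrile is usually found within 0.5 kcal/mol of the gap in the gas phase; a single barrier moves no further here than a gap: 0.2 kcal/mol in the median against 0.3 kcal/mol; how true the continuum model is lies outside these numbers.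

With 0.1 kcal/mol, the move of this pair's gap lies within the allowance of 0.5 kcal/mol; the 4-(trifluoromethyl)phenyl member has the lower barrier in the gas phase and in the conductor-like model of acetonitrile alike: the order holds.

How often such an estimate holds was counted on some computed cases of the class; for further cases it may hold less often.

The gas-phase barriers are better taken from ωB97M-V/def2-TZVP, which on the same geometries gives 39.0 kcal/mol for the phenoxy member and 35.4 kcal/mol for the 4-(trifluoromethyl)phenyl member.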